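How close must a cyclohexyl radical come to this alkene at the saddle point, and what does that cost? I write the step down: `C(=O)(O[C@@H](c1c(F)c(c(F)c(F)c1F)F)[C:6](=[CH2:1])C(c1ccc(OC)cc1)=O)C.C1CC[CH:8]CC1>>COc1ccc(C(=O)[C:6]([C@H](c2c(c(c(c(c2F)F)F)F)F)OC(C)=O)[CH2:1][CH:8]2CCCCC2)cc1`. The change drawn is an addition of a carbon radical at the unsubstituted end of an alkene that bears a carbonyl group. Now I read the structures. One bond forms, C1-C8. C1-C6 drops to a single bond. C1 is the methylene carbon and carries two hydrogens. C8 is the ring carbon of the cyclohexyl radical and carries one hydrogen. C6 carries the ketone carbonyl, whose aryl ring has a methoxy group. C6 also carries the stereocentre with the acetate group and the pentafluorophenyl ring. In the product the radical carbon is C6. I hold two questions. How long is the forming bond at the transition state? How much has the alkene bond stretched there? I look at both bonds in the calculation, and I find a C1-C8 length of 2.38 Å in the transition state and C1-C6 measuring 1.35 Å in the transition state. I set the alkene bond beside that picture: C1-C6 measuring 1.33 Å at the reactant end. For the other side I take C1-C8 measuring 1.55 Å at the product end of the path and C1-C6 measuring 1.49 Å at the product end of the path. I have the geometry, so I turn to the cost. For the energies, the scale is gas-phase electronic energy, from the partners' complex. Behind both geometries and energies stands OrbMol v2, a neural network potential. How high is the climb? I get a barrier that comes to 5.2 kcal/mol. Where does the step come out? I write down a reaction energy that comes to -29.0 kcal/mol between the minima at either end. The start is one located arrangement of the partners, in one conformer, which need not be the lowest. The potential was built to copy ωB97M-V/def2-TZVPD.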